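In `[O:8]=[C:7]([CH2:1][SiH3:9])c1ccccn1` the carbonyl carbon C7 carries a pyridine ring, bonded through the ring carbon next to nitrogen, and C7 is also joined to the methylene carbon C1, which bears the silyl group with Si9; O8 is the carbonyl oxygen. Read as drawn, the step is `c1ccc([C:7](=[O:8])[CH2:1][SiH3:9])nc1>>c1ccc([C:7]([O:8][SiH3:9])=[CH2:1])nc1`. The step drawn here, read from left to right, is a 1,3-shift of a silyl group from carbon to oxygen. Si9-O8 forms and Si9-C1 breaks, C7-O8 drops to a single bond and C1-C7 rises to a double bond.

From these structures the forecaster reasoned that a silicon-carbon bond traded for a much stronger silicon-oxygen bond should release energy. It reasoned that a weaker carbon-carbon double bond in place of the strong carbonyl would give part of that back. The forecaster expected a small gain from the pyridine ring, since the carbonyl would already be conjugated with it. On balance the product should lie below the reactant. For the barrier the forecaster pictured silicon bridging C1 and O8. It thought that the cost would lie in breaking the carbon-silicon bond before the oxygen-silicon bond was well formed. The small silyl group should ease this bridging, and the carbonyl oxygen should act as a good nucleophile toward silicon. Carbanion character at C1 should help as well, and the forecaster judged that the carbonyl and the ring would stabilise it.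

These expectations can now be set against numbers. What follows is electronic energy at ωB97M-V/def2-TZVP on geometries from B3LYP-D3(BJ)/def2-SVP in the gas phase, with each barrier counted from the reactant at its lowest located minimum, wherever nothing else is named. For this saddle point the calculation gives a 29.7 kcal/mol barrier at ωB97M-V/def2-TZVP//B3LYP-D3(BJ)/def2-SVP in the gas phase, in electronic energy, above the reactant at its lowest located minimum. The blind forecast of 28.0 kcal/mol for the barrier in electronic energy above the reactant at its lowest located minimum at ωB97M-V/def2-TZVP//B3LYP-D3(BJ)/def2-SVP in the gas phase proved 1.7 kcal/mol too low, which counts as a hit.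

Zero-point energy is the first correction, and with it the step has a 29.0 kcal/mol barrier at ωB97M-V/def2-TZVP//B3LYP-D3(BJ)/def2-SVP in the gas phase, in electronic energy with zero-point energy, above the reactant at its lowest located minimum. The next kind of energy is enthalpy, and here the computed value is a 28.5 kcal/mol barrier at ωB97M-V/def2-TZVP//B3LYP-D3(BJ)/def2-SVP in the gas phase, in enthalpy, above the reactant at its lowest located minimum.

The free energy of activation is the Gibbs energy difference between the transition state and the reactant, the quantity that enters a rate expression. The harmonic treatment yields a 30.0 kcal/mol barrier at ωB97M-V/def2-TZVP//B3LYP-D3(BJ)/def2-SVP in the gas phase, in free energy (harmonic, 1 atm), above the reactant at its lowest located minimum. The treatment of the low modes comes next, and the step then has a 29.6 kcal/mol barrier at ωB97M-V/def2-TZVP//B3LYP-D3(BJ)/def2-SVP in the gas phase, in free energy (low modes after Grimme, 1 atm), above the reactant at its lowest located minimum. For the other standard state, the harmonic treatment yields a 30.0 kcal/mol barrier at ωB97M-V/def2-TZVP//B3LYP-D3(BJ)/def2-SVP in the gas phase, in free energy (harmonic, 1 M), above the reactant at its lowest located minimum. The low-mode treatment there yields a 29.6 kcal/mol barrier at ωB97M-V/def2-TZVP//B3LYP-D3(BJ)/def2-SVP in the gas phase, in free energy (low modes after Grimme, 1 M), above the reactant at its lowest located minimum.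

The path ends at `C=C(O[SiH3])c1ccccn1`. The step shows a -5.5 kcal/mol reaction energy at B3LYP-D3(BJ)/def2-SVP in the gas phase, in electronic energy, between the minima at the two ends of the path. It also has a -7.9 kcal/mol reaction energy at ωB97M-V/def2-TZVP//B3LYP-D3(BJ)/def2-SVP in the gas phase, in electronic energy, between the minima at the two ends of the path. The calculation adds a -8.2 kcal/mol reaction energy at ωB97M-V/def2-TZVP//B3LYP-D3(BJ)/def2-SVP in the gas phase, in electronic energy, between the reactant and the product, each at its lowest located minimum. The blind forecast of -12.0 kcal/mol for the reaction energy in electronic energy between the reactant and the product, each at its lowest located minimum at ωB97M-V/def2-TZVP//B3LYP-D3(BJ)/def2-SVP in the gas phase proved 3.8 kcal/mol too low.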